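Student: How do these two molecules become one bicyclic product, and which of the new bonds comes first?

Tutor: Let us take it slowly, and start at the reactant end, where every bond is still as drawn. One partner is `C1C[N+:1]([O-:3])=[CH:5]C1`, a ring of five atoms. In it N1 carries a formal positive charge, O3 hangs on N1 with a formal negative charge, and N1 is double-bonded to C5, which carries one hydrogen. The other partner is `C/[CH:6]=[CH:2]/C=O`. Its C6 and C2 are joined by a double bond, C6 carries a methyl group and C2 carries a formyl group. The whole step is drawn like this: `C1C[N+:1]([O-:3])=[CH:5]C1.C/[CH:6]=[CH:2]/C=O>>C[C@H:6]1[C@H:5]2CCC[N:1]2[O:3][C@@H:2]1C=O`.

The step drawn here, read from left to right, is a 1,3-dipolar cycloaddition of a nitrone to an alkene.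

Now compare the two sides of the drawing, atom by atom. C5-C6 forms and O3-C2 forms, so a new ring closes through N1, O3, C2, C6 and C5. C5-N1 drops to a single bond, and C6-C2 drops to a single bond. N1 and O3 carry no formal charge in the drawn product. The old ring stays, and it shares N1 and C5 with the new one. The methyl group stays on C6 and the formyl group stays on C2. The transition state of this path is exo, with the formyl group s-cis to the C6-C2 double bond, and its reacting atoms form a ring of five atoms.

We need two conventions for the walk along the path. The setting, unless another is named: electronic energy, B3LYP-D3(BJ)/def2-SVP, the gas phase, with a barrier measured from the complex of the two partners. By bond order is meant the Wiberg bond order in the IAO basis.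

Put your finger on the gap between C5 and C6, and on the gap between O3 and C2. 24% into the stretch of the path in which the bonds change, the electronic energy at B3LYP-D3(BJ)/def2-SVP in the gas phase stands at 9.8 kcal/mol above the complex of the two partners; C5-C6 is 2.26 Å long (bond order 0.23), O3-C2 is 2.42 Å long (0.13).

Where on the path does the transition state lie? 43% of the stretch of the path in which the bonds change lies before the transition state. Does that make it early, central or late? Early or late is judged here by the bond orders: on average the two forming bonds have come 41% of their way at the transition state (early under 40%, late over 60%), which makes it central; the place on the way, in per cent of the stretch, is a second measure. How high does it stand? In the calculation the climb comes out as a 14.3 kcal/mol barrier at B3LYP-D3(BJ)/def2-SVP in the gas phase, in electronic energy, above the complex of the two partners. Beside it stands an 18.1 kcal/mol barrier at ωB97M-V/def2-TZVP//B3LYP-D3(BJ)/def2-SVP in the gas phase, in electronic energy, above the complex of the two partners.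

Now your own question: do C5-C6 and O3-C2 change together or one after the other? Along the path O3-C2 lags behind C5-C6. Bond by bond, C5-C6 reaches half of its change at 41% of the stretch of the path in which the bonds change, and O3-C2 reaches half of its change at 65% of that stretch. The path has a single stage.

Return to the same two bonds, C5-C6 and O3-C2, on the far side of the transition state. 99% into the stretch of the path in which the bonds change, the electronic energy at B3LYP-D3(BJ)/def2-SVP in the gas phase stands at 6.3 kcal/mol below the complex of the two partners; C5-C6 is 1.57 Å long (bond order 0.94), O3-C2 is 1.50 Å long (0.89). The path goes on beyond the point at 99% of that stretch: the energy there is still 7.7 kcal/mol above the minimum at the product end of the path. The calculation gives a reaction energy of -14.0 kcal/mol at B3LYP-D3(BJ)/def2-SVP in the gas phase, in electronic energy, between the minima at the two ends of the path.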